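`O=c1o[cH:2][cH:1][cH:4][c:7]1Cl.[CH:9]#[CH:5]`

The ring `O=c1o[cH:2][cH:1][cH:4][c:7]1Cl` carries a chlorine on C7, which stands next to the carbonyl carbon, and C2 is bonded to the ring oxygen. The other molecule has a triple bond between C9 and C5. In the hydrogen member it is `[CH:9]#[CH:5]`, and in the cyclopropyl member it is `C1CC1[C:9]#[CH:5]`. The reaction of the hydrogen member as drawn is `O=c1o[cH:2][cH:1][cH:4][c:7]1Cl.[CH:9]#[CH:5]>>O=C1O[C@@H:2]2[CH:1]=[CH:4][C@@:7]1(Cl)[CH:9]=[CH:5]2`. Two bonds form: C7-C9 and C2-C5.

The one change sits on C9. That carbon carries a hydrogen in one member and a cyclopropyl group in the other, while C5 has a hydrogen in both. C9 is itself an atom that gains a bond, and its new partner is C7, the carbon with the chlorine. What happens to the barrier when the group is changed? What happens at each of the two new bonds?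

The barrier comes before the bonds. For the energies, read every energy as electronic energy at ωB97M-V/def2-TZVP on geometries from B3LYP-D3(BJ)/def2-SVP in the gas phase unless the sentence names something else, and every barrier as measured from the separated molecules. In the calculation, from the hydrogen member to the cyclopropyl member the barrier in electronic energy above the separated molecules at ωB97M-V/def2-TZVP//B3LYP-D3(BJ)/def2-SVP in the gas phase goes down by 1.2 kcal/mol, from 21.9 kcal/mol to 20.7 kcal/mol.

Now the transition states, with one convention for all that comes: charges are IAO charges and bond orders are Wiberg bond orders in the IAO basis, at B3LYP-D3(BJ)/def2-SVP. The bond to ask about next is C7-C9, the one on the carbon that carries the group. How far has it come? The share of its change in bond order that C7-C9 has made at the transition state of the cyclopropyl member, 19%, is smaller than that at the transition state of the hydrogen member, 31%.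

The other new bond joins C5, the carbon with the hydrogen in both members, to C2. The share of its change in bond order that C2-C5 has made at the transition state of the cyclopropyl member, 47%, is larger than that at the transition state of the hydrogen member, 38%. Within the cyclopropyl member, at the transition state of the cyclopropyl member, C2-C5 is further along than C7-C9. As for the place of the saddle point on the path, the transition state is early in both members.

What charge sits on the four reacting carbons? On the carbon with the change, the charge on C9 at the transition state of the hydrogen member, -0.17 e, is more negative than that at the transition state of the cyclopropyl member, 0.02 e. At its partner in the ring, the charge on C7 at the transition state of the hydrogen member, -0.07 e, is more positive than that at the transition state of the cyclopropyl member, -0.10 e. Turning to the other new bond, the charge on C5 at the transition state of the hydrogen member, -0.20 e, is more positive than that at the transition state of the cyclopropyl member, -0.23 e, and the charge on C2 at the transition state of the hydrogen member, 0.10 e, and that at the transition state of the cyclopropyl member, 0.11 e, are about the same.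

Where does the step end? Both products hold C7-C9 and C2-C5 as drawn, and the chlorine stays on C7. As computed, the reaction energy in electronic energy between the separate, relaxed molecules of the two sides at ωB97M-V/def2-TZVP//B3LYP-D3(BJ)/def2-SVP in the gas phase for the hydrogen member, -39.1 kcal/mol, and that for the cyclopropyl member, -38.8 kcal/mol, are about the same.

The pair can also be read with the energies from the geometry optimisations: the barrier in electronic energy above the separated molecules at B3LYP-D3(BJ)/def2-SVP in the gas phase for the cyclopropyl member, 14.5 kcal/mol, is lower than that for the hydrogen member, 17.9 kcal/mol.

Does the share of change in C7-C9 go along with the barrier here?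

In this pair the lower barrier in electronic energy above the separated molecules at ωB97M-V/def2-TZVP//B3LYP-D3(BJ)/def2-SVP in the gas phase goes with the smaller share of its change in bond order that C7-C9 has made at the transition state.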